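`C[C:1](C)(/[C:3](O)=[O+:8]\[CH2-:4])[CH3:5]>>C[C:1](C)=[C:3](O)[O:8][CH2:4][CH3:5]`

As drawn, the reactant holds a tert-butyl group on a carbon that also carries a hydroxyl group and a double bond to a positively charged oxygen; a negatively charged methylene group ends the chain on that oxygen. One bond forms, C4-C5, and one bond breaks, C5-C1. A methyl group thus leaves the quaternary carbon and makes the methylene end into an ethyl group on oxygen.

The Wiberg bond orders (IAO basis, at B3LYP-D3(BJ)/def2-SVP) of the bonds that change, each at the reactant end of the path, at the transition state and at the product end: C4-C5 0.02, 0.43, 1.03; C5-C1 0.98, 0.51, 0.00; C3-C1 0.97, 1.29, 1.73; C3-O8 1.37, 1.19, 1.01.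

C5-C1 is the bond from the migrating methyl carbon to the quaternary carbon of the tert-butyl group. In the mode that belongs to the single imaginary frequency of 594i cm-1 at the transition state, C5-C1 has the largest share of the stretching of the two forming and breaking bonds: 60%.

In e, and once more in the order reactant end of the path, transition state, product end, the labelled atoms bear these IAO charges, at B3LYP-D3(BJ)/def2-SVP: C4 -0.41, -0.24, -0.02; C5 -0.39, -0.42, -0.40; C1 0.03, -0.02, -0.07; C3 0.37, 0.36, 0.34; O8 -0.16, -0.22, -0.38.

C4 is the methylene carbon that is drawn with the formal negative charge, and its one heavy neighbour in the reactant is the positively drawn oxygen O8. Among the atoms of the drawing, the largest shift toward positive charge among the labelled atoms on the way to the transition state is C4's: 0.17 e. C4 is no end of C5-C1; it lies at the other side of the molecule, three atoms along the chain from C1, and meets that bond only through the methyl carbon C5, which it binds in the product.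

For the migration of the methyl group from the quaternary carbon to the methylene carbon, the calculation gives a 39.2 kcal/mol barrier in electronic energy above the minimum at the reactant end of the path at ωB97M-V/def2-TZVP//B3LYP-D3(BJ)/def2-SVP in the gas phase.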